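The acetyl member: `CC(=O)[C:3](/[CH:8]=[N:9]/C)=[CH:5]/[O:6][C:7](C)=O>>CC(=O)/[C:3](=[CH:8]/[N:9](C)[C:7](C)=O)[CH:5]=[O:6]`. The nitro member: `C/[N:9]=[CH:8]/[C:3]([N+](=O)[O-])=[CH:5]\[O:6][C:7](C)=O>>C[N:9](/[CH:8]=[C:3](/[N+](=O)[O-])[CH:5]=[O:6])[C:7](C)=O`. The pair shown is made of two reactions of a single class: from left to right as drawn, a 1,5-shift of an acyl group from oxygen to nitrogen each time.

Both members are built on the same chain of five atoms, running from O6 through C5, C3 and C8 to N9, with a methyl group on N9. The acyl group whose carbonyl carbon is C7 is also common to both. The left-hand side of each reaction is an enol ester, with C7 on O6, and it holds an imine at C8. The right-hand side is an aldehyde at C5, with an amide at N9. The right-hand side has the N9-C7 bond, which the left-hand side lacks, and the O6-C7 bond is gone. C5-O6 rises to a double bond, and C8-C3 rises to a double bond. C3-C5 drops to a single bond, and N9-C8 drops to a single bond. The one group that is changed stands on C3: an acetyl group, bound through its carbonyl carbon, in the acetyl member, and a nitro group, bound through its nitrogen, in the nitro member. On both sides of each reaction, that group is on an atom whose bonds change, next to C5 and C8, and two bonds from O6 and from N9.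

The same structures, optimised at B3LYP-D3(BJ)/def2-SVP, are used for both kinds of energy, and the harmonic frequencies come from that level; a difference of 1.0 kcal/mol or less is too close to call; above that, the lower reaction energy is the more negative or less positive one; only the kind of energy changes; level and medium stay B3LYP-D3(BJ)/def2-SVP and the gas phase; either member's reaction energy is a difference between the reactant and the product, each at its lowest located minimum: right-hand side less left-hand side; the zero-point-corrected energy of a molecule is its electronic energy together with what its harmonic vibrations hold at absolute zero. Taken in electronic energy, the reaction energy is -10.9 kcal/mol in the acetyl member's case and -14.1 kcal/mol in the nitro member's; the nitro member's reaction energy is the lower of the two, by 3.2 kcal/mol. In the zero-point-corrected energy the reaction energy of the acetyl member is -9.6 kcal/mol and that of the nitro member -13.1 kcal/mol; the two differ by 3.5 kcal/mol, with the nitro member the lower. Subtracting the acetyl member's reaction energy from the nitro member's gives the energy of a formal exchange: the nitro member's reaction forwards, the acetyl member's backwards. On going from electronic energy to the zero-point-corrected energy the reaction energy of the acetyl member shifts by +1.3 kcal/mol, the one of the nitro member by +1.0 kcal/mol: the difference goes from -3.2 kcal/mol to -3.5 kcal/mol, a change of 0.3 kcal/mol. In this class, where 168 pairs of 147 reactions are counted, the median shift of a reaction energy is 0.8 kcal/mol in size, the median change of a difference 0.2 kcal/mol; eight in ten differences change by 0.4 kcal/mol or less; for the 107 pairs that can be ranked in electronic energy, the ranking in the zero-point-corrected energy is the same in 103, reversed in none and too close to call in 4; this pair was itself counted. On a further pair from this class, the difference in the zero-point-corrected energy can be put equal to the one in electronic energy, a rule that is off by 0.4 kcal/mol or less eight times out of ten; of the 107 ranked pairs the ranking survives in 103; single reaction energies are shifted at least twice as much, 0.8 kcal/mol against 0.2 kcal/mol in the median; the counts compare one setting with the other and give no verdict on the harmonic treatment. For this pair the rule is off by 0.3 kcal/mol, a miss within the 0.4 kcal/mol that covers eight pairs in ten; the ranking is the same both times: the nitro member lies lower in electronic energy and in the zero-point-corrected energy.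

How often such an estimate holds was counted on some computed cases of the class; for further cases it may hold less often.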